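The methyl member is drawn as `C[C:4]1=[C:1](C)[CH2:2][C:9](=[O:5])[CH2:3]1>>C[C:4]([C:1](C)=[CH2:2])=[CH2:3].[C-:9]#[O+:5]`, and the 4-pyridyl member as `C[C:4]1=[C:1](c2ccncc2)[CH2:2][C:9](=[O:5])[CH2:3]1>>C[C:4]([C:1](c1ccncc1)=[CH2:2])=[CH2:3].[C-:9]#[O+:5]`.

The two reactions drawn here belong to one class: read from left to right, each is a cheletropic loss of carbon monoxide from a cyclic ketone to a diene.

What stays the same in both reactions is the core: a five-membered carbon ring holding one ketone and one ring double bond. Walk round the ring and you meet C4, C1, C2, C9 and C3, then C4 again. C9 is the ketone carbon and carries O5, C4 and C1 share the ring double bond, and C2 and C3 are the two methylene carbons on either side of C9. C4 carries a methyl group in both members. Two bonds break, C2-C9 and C3-C9, and C9 leaves the ring with O5 as carbon monoxide. No new bond forms between atoms that were apart. Along the remaining four carbons, C2-C1 rises to a double bond, C4-C3 rises to a double bond, and C1-C4 drops to a single bond; in the departing carbon monoxide, C9-O5 rises to a triple bond. The one group that is changed sits on C1: a methyl group in the methyl member, and in the 4-pyridyl member a pyridine ring joined through the carbon opposite its nitrogen. C1 keeps all its neighbours and stands directly next to C2, one of the two carbons that part from C9. The products are carbon monoxide and an open diene running C2, C1, C4, C3, with methylene ends at C2 and C3.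

The energies at both levels rest on the geometries optimised at B3LYP-D3(BJ)/def2-SVP; all barriers here are electronic energies in the gas phase; for either member a barrier is the height above the reactant at its lowest located minimum; which barrier is the lower is said only for gaps over 1.0 kcal/mol.

The methyl member's barrier stands at 56.1 kcal/mol and the 4-pyridyl member's at 55.4 kcal/mol at M06-2X/def2-TZVP: the two lie 0.7 kcal/mol apart, too close to call.

At ωB97M-V/def2-TZVP the barrier is 58.5 kcal/mol for the methyl member and 57.4 kcal/mol for the 4-pyridyl member; between the two lies a gap of 1.1 kcal/mol, the 4-pyridyl member being the lower.

Between M06-2X/def2-TZVP and ωB97M-V/def2-TZVP the two barriers move by +2.4 kcal/mol (the methyl member) and +2.0 kcal/mol (the 4-pyridyl member); the gap between the two, counted as the 4-pyridyl member's barrier less the methyl member's, changes from -0.7 kcal/mol to -1.1 kcal/mol, by 0.4 kcal/mol.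

Across 320 counted pairs of 264 reactions in this class, a single barrier moves by a median of 2.4 kcal/mol, the gap of a pair by a median of 0.2 kcal/mol, signs left aside; eight of ten gaps stay within 0.4 kcal/mol; the order that is called at M06-2X/def2-TZVP, in 144 pairs, stands at ωB97M-V/def2-TZVP in 123, is turned round in none and is too close to call in 21; this pair is among those counted.

When a further pair of the class is taken up, what the gap is at M06-2X/def2-TZVP serves as the estimate at ωB97M-V/def2-TZVP, and eight of ten stay within 0.4 kcal/mol of that; against a gap's 0.2 kcal/mol, a barrier's own median move is 2.4 kcal/mol: twice as much or more; how true either level is lies outside these numbers.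

For this pair the gap's move is 0.4 kcal/mol: within the 0.4 kcal/mol that covers eight cases of ten; at M06-2X/def2-TZVP the two are too close to call; at ωB97M-V/def2-TZVP the 4-pyridyl member has the lower barrier.

How often such an estimate holds was counted on some computed cases of the class; for further cases it may hold less often.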